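`CC[N:9]=[N+:7]=[N-:6].c1coc(C[C:8]#[CH:4])n1>>CC[n:9]1[n:7][n:6][cH:4][c:8]1Cc1ncco1`

`C[N:9]=[N+:7]=[N-:6].c1coc(C[C:8]#[CH:4])n1>>C[n:9]1[n:7][n:6][cH:4][c:8]1Cc1ncco1`

Taken from left to right as drawn, the one reaction is a 1,3-dipolar cycloaddition of an azide to an alkyne and so is the other.

Both reactions take the same alkyne: a terminal triple bond between C8 and C4, with the hydrogen on C4 and, on C8, a methylene joined to an oxazole ring. That alkyne is one of the two molecules on the left-hand side of each reaction. The other is an azide, a straight chain of three nitrogens, N9, N7 and N6. The right-hand side of each reaction is a single molecule, built around a five-membered ring of N9, N7, N6, C4 and C8. It has two bonds that the left-hand side lacks: N9-C8 forms, and N6-C4 forms. No pair of atoms comes apart. What is gone is the triple bond between C8 and C4, the run of double bonds along the azide chain, and the formal charges on N7 and N6. The one group changed is the one on N9: ethyl in the ethyl member, methyl in the methyl member. On the left-hand side it stands directly on N9, an atom whose bonds change. On the right-hand side it stands on the same atom, now a ring nitrogen next to C8. The second carbon of the ethyl member stands two bonds from N9.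

Right-hand side less left-hand side, taken between the separate, relaxed molecules of the two sides: that is either member's reaction energy; lower means more negative or less positive, and a lower member is named only where the two differ by more than 1.0 kcal/mol; neither the kind of energy nor the medium changes: each number is an electronic reaction energy in the gas phase; the same structures, those optimised at B3LYP-D3(BJ)/def2-SVP, are used at both levels.

At B3LYP/def2-SVP the reaction energy of the ethyl member is -70.5 kcal/mol and that of the methyl member -71.8 kcal/mol; the difference comes to 1.3 kcal/mol, and the lower value belongs to the methyl member.

For the reaction energy at B3LYP-D3(BJ)/def2-SVP the calculation returns -78.5 kcal/mol for the ethyl member and -78.2 kcal/mol for the methyl member; neither is named as the lower, since 0.3 kcal/mol is too close to call.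

The difference, the methyl member's reaction energy less the ethyl member's, is what a formal exchange would cost or give: the methyl member's reaction forwards together with the ethyl member's backwards.

On going from B3LYP/def2-SVP to B3LYP-D3(BJ)/def2-SVP the reaction energy of the ethyl member shifts by -8.0 kcal/mol, the one of the methyl member by -6.4 kcal/mol; the difference reads -1.3 kcal/mol at B3LYP/def2-SVP and +0.3 kcal/mol at B3LYP-D3(BJ)/def2-SVP and so changes by 1.6 kcal/mol.

Within the class (420 counted pairs from 327 reactions), the median sizes are 6.4 kcal/mol for the shift of a reaction energy and 0.5 kcal/mol for the change of a difference; in eight pairs out of ten the change stays at 1.0 kcal/mol or less; 267 pairs can be ranked at B3LYP/def2-SVP, and at B3LYP-D3(BJ)/def2-SVP the ranking is unchanged in 229, reversed in 3 and lost, as too close, in 35; this pair was itself counted.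

If the pair is a new one of this class, take the difference as it stands at B3LYP/def2-SVP and use that value at B3LYP-D3(BJ)/def2-SVP: eight pairs out of ten stay within 1.0 kcal/mol; in 229 of the 267 ranked pairs the lower member stays the same; single reaction energies are shifted at least twice as much, 6.4 kcal/mol against 0.5 kcal/mol in the median; whether either level is right in itself, these counts do not say.

For this pair the rule is off by 1.6 kcal/mol, a miss outside the 1.0 kcal/mol that covers eight pairs in ten; the methyl member lies lower at B3LYP/def2-SVP, while at B3LYP-D3(BJ)/def2-SVP no lower member can be named.

How often such an estimate holds was counted on some computed cases of the class; for further cases it may hold less often.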